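What can be read off the drawing before any energy is asked for? In `C/[N+:7]([O-:8])=[CH:6]/c1cccc(Cl)c1` the carbon C6 carries a hydrogen and the chlorophenyl ring, N7 carries a methyl group and the formal positive charge, and O8 carries the formal negative charge. In `C[C:9]#[CH:5]` the carbon C9 bears a methyl group and C5 bears only a hydrogen. C6-C9 forms and O8-C5 forms in the same step, and the product `C[N:7]1[O:8][CH:5]=[C:9](C)[C@H:6]1c1cccc(Cl)c1` holds a ring of five atoms.

How high should the saddle point lie? The forecaster reasoned that an alkyne without any activating group would react more slowly than a comparable alkene. It thought that the chlorine on the aryl ring would hardly touch the transition state. For the reaction energy, the forecaster expected a strongly downhill value, since a triple bond and the dipole's pi system would be traded for two sigma bonds and a ring double bond. It reasoned that lost conjugation with the aryl ring would take some of this back.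

A number needs its convention, which is this: barriers are counted from the separated molecules; unless something else is named they are given in electronic energy, in the gas phase, at ωB97M-V/def2-TZVP//B3LYP-D3(BJ)/def2-SVP. With that fixed, the calculation finds a barrier of 17.5 kcal/mol in electronic energy above the separated molecules at ωB97M-V/def2-TZVP//B3LYP-D3(BJ)/def2-SVP in the gas phase. On the height of the saddle point, the blind forecast of 14.0 kcal/mol for the barrier in electronic energy above the separated molecules at ωB97M-V/def2-TZVP//B3LYP-D3(BJ)/def2-SVP in the gas phase came out 3.5 kcal/mol too low. The other side of the step shows a reaction energy in electronic energy between the separate, relaxed molecules of the two sides at ωB97M-V/def2-TZVP//B3LYP-D3(BJ)/def2-SVP in the gas phase that comes to -45.0 kcal/mol. The blind forecast of -48.0 kcal/mol for the reaction energy in electronic energy between the separate, relaxed molecules of the two sides at ωB97M-V/def2-TZVP//B3LYP-D3(BJ)/def2-SVP in the gas phase came out 3.0 kcal/mol too low.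

Which kind of energy is meant? As a start, going from electronic energy to electronic energy with zero-point energy at B3LYP-D3(BJ)/def2-SVP in the gas phase raises the barrier, counted from the separated molecules, by 1.2 kcal/mol. Next, going from electronic energy to enthalpy at B3LYP-D3(BJ)/def2-SVP in the gas phase moves the barrier, counted from the separated molecules, by 0.6 kcal/mol, which counts as about the same. The free energy is another matter: going from electronic energy to free energy (harmonic, 1 atm) at B3LYP-D3(BJ)/def2-SVP in the gas phase raises the barrier, counted from the separated molecules, by 12.9 kcal/mol. How are the softest vibrations to be handled? In the treatment after Grimme each vibration's entropy lies between that of a harmonic oscillator and that of a free rotor, closer to the rotor the softer the vibration is, while zero-point energy and enthalpy stay harmonic. Handled this way, the step has a barrier of 30.8 kcal/mol in free energy (low modes after Grimme, 1 atm) above the separated molecules at ωB97M-V/def2-TZVP//B3LYP-D3(BJ)/def2-SVP in the gas phase. What of the standard state? With the other one, the computed value is a barrier of 28.9 kcal/mol in free energy (low modes after Grimme, 1 M) above the separated molecules at ωB97M-V/def2-TZVP//B3LYP-D3(BJ)/def2-SVP in the gas phase.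

From where is the count taken? The two partners can meet in a complex, and from there the calculation gives a barrier of 22.4 kcal/mol in electronic energy above the complex of the two partners at ωB97M-V/def2-TZVP//B3LYP-D3(BJ)/def2-SVP in the gas phase. At the level of the geometry, counted from the complex of the two partners the barrier in electronic energy at B3LYP-D3(BJ)/def2-SVP in the gas phase is 6.7 kcal/mol higher than counted from the separated molecules. Keep basis-set superposition in mind: with a double-zeta basis, partners that sit close use each other's basis functions, so the complex and the saddle point both come out a few kcal/mol too low relative to the separated molecules.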